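A: In `Fc1c(F)c(F)c([C:1]2=[CH:10][CH2:11][CH:3]=[CH:9][CH2:4]2)c(F)c1F>>Fc1c(F)c(F)c(-[c:1]2[cH:10][cH:11][cH:3][cH:9][cH:4]2)c(F)c1F.[H][H]`, H11-H4 forms, and H11-C11 and C4-H4 break. Two hydrogens leave the six-membered ring as one molecule.

B: Do both hydrogens start on one carbon?

A: They start on two carbons. H11 is on C11 and H4 is on C4, and both carbons are methylene carbons of the reactant, `Fc1c(F)c(F)c(C2=CCC=CC2)c(F)c1F`.

B: Where do those two carbons stand in the ring?

A: C11 and C4 are separated by C10 and C1 along one side of the ring and by C3 and C9 along the other. Each methylene carbon keeps its second hydrogen, so each ends with one hydrogen.

B: And the double bonds of the ring?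

A: C10-C1 and C9-C3 are the two double bonds as drawn, and the other four ring bonds are single. The product `Fc1c(F)c(F)c(-[c:1]2[cH:10][cH:11][cH:3][cH:9][cH:4]2)c(F)c1F` has a benzene ring in place of the diene ring. C11-C10 and C11-C3 gain double-bond character, and so do C1-C4 and C4-C9. C10-C1 and C9-C3 are drawn double in the reactant and are bonds of the benzene ring in the product.

B: So every ring bond changes?

A: All six do. The four single bonds are exactly the four ring bonds at C11 and C4.

B: Where is the pentafluorophenyl group?

A: It stands on C1, and that bond links the two rings in the product. C4 is the neighbour of C1, and C11 is two ring bonds away from C1. The two departing hydrogens therefore leave from carbons with different surroundings.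

B: And the other product?

A: It is `[H][H]`, formed from H11 and H4 in the same step.

B: No structure was relaxed in a solvent: each number there rests on single points at the gas-phase geometries and is set against the gas phase; energies are electronic, at B3LYP-D3(BJ)/def2-SVP, the barrier counted from the minimum at the reactant end of the path; 0.5 kcal/mol or less counts as about the same.

A: For this loss of two hydrogens from the ring, the calculation finds a barrier of 45.9 kcal/mol in the gas phase.

B: The conductor-like model lowers the barrier by 0.2 kcal/mol in acetonitrile and lowers it by 0.1 kcal/mol in toluene: both count as about the same as in the gas phase.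

A: SMD leaves the barrier unchanged to the tenth of a kcal/mol in acetonitrile and raises it by 0.1 kcal/mol in toluene: both count as about the same as in the gas phase.

B: Which of the two continuum models is used, the conductor-like one or SMD, moves the barrier by no more than 0.5 kcal/mol for either solvent.

A: Charges are IAO charges.

B: The named atoms are the six ring carbons C1, C10, C11, C3, C9 and C4 and the two hydrogens H11 and H4; at them H11-H4 forms, H11-C11 and C4-H4 break, and the six ring bonds C11-C10, C11-C3, C1-C4, C4-C9, C10-C1 and C9-C3 change their order.

A: Signs aside, the named atoms bear 0.37 e less charge at the transition state than at the reactant end of the path. In every 100 steps computed alike whose named atoms bear over 0.10 e less charge, signs aside, at the transition state, acetonitrile in the conductor-like model lowers the barrier in 31, raises it in 32 and leaves it about the same in 37: this step belongs to the 37 with about the same barrier; in SMD acetonitrile leaves this step's barrier about the same.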